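`CC[C:9]#[N+:5][N-:1]C.[CH2:7]=[O:8]`

Which bonds have to be made and broken between C9, N5, N1, C7 and O8 in `CC[C:9]#[N+:5][N-:1]C.[CH2:7]=[O:8]>>CC[C:9]1=[N:5][N:1](C)[CH2:7][O:8]1`, and what is each molecule on the two sides?

The step drawn here, read from left to right, is a 1,3-dipolar cycloaddition of a nitrile imine to a carbonyl group.

C9-O8 and N1-C7 have to be made, and these two new bonds are the ones that join the two molecules. No atom pair loses its bond outright: O8-C7 drops to a single bond, and C9-N5 is drawn triple on the left and double on the right. On the left stands the nitrile imine `CC[C:9]#[N+:5][N-:1]C`, an open chain of C9, N5 and N1; N5 carries the formal positive charge and N1 the formal negative one. An ethyl group sits on C9, a methyl group on N1. The other molecule is formaldehyde `[CH2:7]=[O:8]`, whose C7 bears two hydrogens. On the right stands `CC[C:9]1=[N:5][N:1](C)[CH2:7][O:8]1`, a neutral five-membered ring running C9, O8, C7, N1, N5 and back to C9.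

Both levels are run on one set of geometries, from B3LYP-D3(BJ)/def2-SVP; the comparison is of electronic energies in the gas phase; by reaction energy is meant the difference between the separate, relaxed molecules of the two sides. The reaction energy of this step is -59.0 kcal/mol at B3LYP-D3(BJ)/def2-SVP, -53.6 kcal/mol at B3LYP-D3(BJ)/def2-TZVP; that is a shift of +5.4 kcal/mol. Within the class, over 67 counted steps, the shift has its median at +6.4 kcal/mol; +5.2 kcal/mol to +7.9 kcal/mol holds eight of ten; this step is among those counted and lies inside that span. On a further step of the class, add 6.4 kcal/mol to the value at B3LYP-D3(BJ)/def2-SVP, and the result estimates its reaction energy at B3LYP-D3(BJ)/def2-TZVP; the margin is 1.5 kcal/mol, that span's farthest reach from its median; the margin tells how well the one level can stand in for the other in this class, not how accurate either is. On this step: -59.0 kcal/mol plus 6.4 kcal/mol gives -52.6 kcal/mol; the calculation at B3LYP-D3(BJ)/def2-TZVP has -53.6 kcal/mol, a gap of 1.0 kcal/mol, inside the margin. B3LYP-D3(BJ)/def2-TZVP puts this step's reaction energy too high: on the same geometries ωB97M-V/def2-TZVP gives -65.4 kcal/mol.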